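Question: what does "the barrier" of the cycloaddition `N#C[C:6]1=[CH:5][CH:9]=[CH:4]C1.FC(F)(F)[CH:2]=[O:1]>>N#C[C@@:6]12C[C@@H:4]([CH:9]=[CH:5]1)[O:1][C@H:2]2C(F)(F)F` mean, and how does its value depend on the kind of energy and on the starting point of the count?

Read the structures as drawn. In `N#C[C:6]1=[CH:5][CH:9]=[CH:4]C1` the cyano group sits on C6, one end of the four-carbon unit C6, C5, C9, C4 inside a five-membered ring. In `FC(F)(F)[CH:2]=[O:1]` the trifluoromethyl group sits on C2, which is doubly bonded to O1. Two bonds form: C6-C2 closes and C4-O1 closes. C6-C5 drops to a single bond, C9-C4 drops to a single bond, C2-O1 drops to a single bond, and C5-C9 rises to a double bond. The result is `N#C[C@@:6]12C[C@@H:4]([CH:9]=[CH:5]1)[O:1][C@H:2]2C(F)(F)F`.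

The forecaster reasoned that the trifluoromethyl group would pull electron density from the carbonyl and make it a readier partner. It reasoned that the cyano group would likewise deplete the ring carbons, and that two such partners should meet a raised barrier. For the reaction energy the forecaster argued that giving up a strong carbonyl double bond should cost much of the gain. It thought that the cyano group would also give up its conjugation with the ring double bond.

As a convention, energies are given in electronic energy at ωB97M-V/def2-TZVP//B3LYP-D3(BJ)/def2-SVP in the gas phase, unless something else is named, and a barrier is counted from the separated molecules. The saddle point, an endo ring of six reacting atoms, stands at a 14.7 kcal/mol barrier in electronic energy above the separated molecules at ωB97M-V/def2-TZVP//B3LYP-D3(BJ)/def2-SVP in the gas phase. On the climb, the blind forecast of 21.0 kcal/mol for the barrier in electronic energy above the separated molecules at ωB97M-V/def2-TZVP//B3LYP-D3(BJ)/def2-SVP in the gas phase was 6.3 kcal/mol too high. The blind forecast of -15.0 kcal/mol for the reaction energy in electronic energy between the separate, relaxed molecules of the two sides at ωB97M-V/def2-TZVP//B3LYP-D3(BJ)/def2-SVP in the gas phase was 0.9 kcal/mol too low, which counts as a hit.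

Now the kind of energy. With vibrations included, going from electronic energy to electronic energy with zero-point energy at B3LYP-D3(BJ)/def2-SVP in the gas phase raises the barrier, counted from the separated molecules, by 2.0 kcal/mol. The enthalpy of activation is the difference in heat content, thermal energy included, between the saddle point and the chosen starting point. For it, going from electronic energy to enthalpy at B3LYP-D3(BJ)/def2-SVP in the gas phase raises the barrier, counted from the separated molecules, by 1.1 kcal/mol. The calculation then yields a 30.5 kcal/mol barrier in free energy (harmonic, 1 atm) above the separated molecules at ωB97M-V/def2-TZVP//B3LYP-D3(BJ)/def2-SVP in the gas phase. Changing the standard state leads to a 28.6 kcal/mol barrier in free energy (harmonic, 1 M) above the separated molecules at ωB97M-V/def2-TZVP//B3LYP-D3(BJ)/def2-SVP in the gas phase. With the low modes treated separately one obtains a 29.0 kcal/mol barrier in free energy (low modes after Grimme, 1 M) above the separated molecules at ωB97M-V/def2-TZVP//B3LYP-D3(BJ)/def2-SVP in the gas phase.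

There remains the starting point of the count. The two molecules form a complex, and from it the same saddle point shows a 19.7 kcal/mol barrier in electronic energy above the complex of the two partners at ωB97M-V/def2-TZVP//B3LYP-D3(BJ)/def2-SVP in the gas phase.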